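On seeing `C[NH:9][C:5](C)(C)[CH3:8].[CH:4]#[CH:6]>>C[C:5](C)=[CH2:8].C[NH:9][CH:6]=[CH2:4]`, the forecaster thought of one cyclic shift of bonds. Partner A is `C[NH:9][C:5](C)(C)[CH3:8]`, which bears C5, H8, C8 and N9, and partner B is `[CH:4]#[CH:6]`, which bears C4 and C6. In the drawing, C5 carries N9, C8 and two methyl groups, N9 carries one methyl group, and H8 is one of the hydrogens on C8. Two bonds form, H8-C4 and N9-C6, and two break, C8-H8 and C5-N9. The triple bond C6-C4 becomes a double bond, and C5-C8 rises to a double bond. At the transition state the reacting atoms form a ring of six atoms.

The forecaster assumed that the alkyne would be a poor acceptor for a neutral nitrogen without activation. It judged C5-N9 to be a strong single bond to a tertiary carbon. The developing double bond at C5-C8 was thought to weaken that bond only modestly. The forecaster reasoned that H8 would be an unactivated aliphatic hydrogen. It expected the methyl groups to help the leaving side, and it judged that this help would be too little to make the step comfortable.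

The forecaster expected a central transition state, with the bond changes about midway on average. It reasoned that the cleavage of C5-N9 should lag because it mistook that bond for the strongest, though C8-H8, which also breaks, is stronger. The forecaster pictured H8 nearly midway between C8 and C4.

The saddle point of the calculation has a single imaginary frequency of 425i cm-1. In that mode, H8-C4 makes up 60% of the stretching of the four forming and breaking bonds in the imaginary mode, and C8-H8 makes up 26% of the stretching of the four forming and breaking bonds in the imaginary mode. The breaking carbon-nitrogen bond runs from C5-N9 measuring 1.48 Å at the reactant end of the path to C5-N9 measuring 2.33 Å at the transition state. The forecast of 2.10 Å for C5-N9 came out 0.23 Å too short. For the transferring hydrogen the path pairs H8-C4 measuring 1.09 Å at the product end of the path with H8-C4 measuring 1.61 Å at the transition state. The forecast of 1.50 Å for H8-C4 came out 0.11 Å too short. The bond that H8 leaves goes from C8-H8 measuring 1.10 Å at the reactant end of the path to C8-H8 measuring 1.24 Å at the transition state. H8 thus lies closer to C8 than the nearly midway position that the forecaster pictured. The new bond at nitrogen comes with N9-C6 measuring 1.39 Å, beside N9-C6 measuring 1.38 Å at the product end of the path.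

Lengths alone leave open how far each bond has come, and here by bond order is meant the Wiberg bond order in the IAO basis, at B3LYP-D3(BJ)/def2-SVP. Around nitrogen the optimised structure has an N9-C6 bond order of 1.17 at the transition state and a C5-N9 bond order of 0.29. Around the hydrogen it has an H8-C4 bond order of 0.24 and a C8-H8 bond order of 0.62. The two carbon-carbon bonds show a C5-C8 bond order of 1.30 and a C6-C4 bond order of 1.62. Put as progress, N9-C6 stands at 100% of its change in bond order, and C5-N9 stands at 70% of its change in bond order. For the hydrogen's two bonds, H8-C4 stands at 25% of its change in bond order, and C8-H8 stands at 35% of its change in bond order. On average the four forming and breaking bonds stand at 58% of their change in bond order; the blind forecast that the transition state would be central holds: the transition state is central. Along the path C5-N9 lags behind N9-C6, along the path C5-N9 changes before H8-C4, and along the path C8-H8 and H8-C4 change together. The guess that the cleavage of C5-N9 would lag holds only against N9-C6, and fails against C8-H8 and H8-C4.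

The energy of this arrangement comes next. Barriers are counted from the separated molecules; unless something else is named they are given in electronic energy, in the gas phase, at ωB97M-V/def2-TZVP//B3LYP-D3(BJ)/def2-SVP. For the separate partners, the gap from the HOMO of partner B to the LUMO of partner A at B3LYP-D3(BJ)/def2-SVP, 9.2 eV, is larger than the gap from the HOMO of partner A to the LUMO of partner B at B3LYP-D3(BJ)/def2-SVP, 6.8 eV. At the saddle point, the 69.2 kcal/mol of electronic energy to distort partner A, the 54.1 kcal/mol of electronic energy to distort partner B and the electronic interaction energy of -72.0 kcal/mol between them add up to the barrier of 51.3 kcal/mol in electronic energy above the separated molecules at B3LYP-D3(BJ)/def2-SVP in the gas phase. Across the whole step the calculation has a reaction energy of -22.3 kcal/mol in electronic energy between the separate, relaxed molecules of the two sides at ωB97M-V/def2-TZVP//B3LYP-D3(BJ)/def2-SVP in the gas phase. For the height of the step itself, the barrier in electronic energy above the separated molecules in the gas phase, always with the saddle point and the minima on both sides as optimised at B3LYP-D3(BJ)/def2-SVP, comes to 51.3 kcal/mol at B3LYP-D3(BJ)/def2-SVP, 64.3 kcal/mol at M06-2X/def2-TZVP and 63.8 kcal/mol at ωB97M-V/def2-TZVP. The blind forecast of 63.0 kcal/mol for the barrier in electronic energy above the separated molecules at ωB97M-V/def2-TZVP//B3LYP-D3(BJ)/def2-SVP in the gas phase came out 0.8 kcal/mol too low, which counts as a hit.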